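`N#Cc1ccc([C:8]#[N+:9][N-:2][C:1](c2ccccc2)=[O:5])cc1`

Which bonds have to be made and broken between C8, N9, N2, C1 and O5? Take the reaction as drawn: `N#Cc1ccc([C:8]#[N+:9][N-:2][C:1](c2ccccc2)=[O:5])cc1>>N#Cc1ccc(-[c:8]2[n:9][n:2][c:1](-c3ccccc3)[o:5]2)cc1`. As drawn, from left to right, this step is a ring closure of an N-acyl nitrile imine to a 1,3,4-oxadiazole.

Start with the reactant, and read it as an open chain of five labelled atoms: C8, N9, N2, C1, O5. What sits on C8? It carries a benzene ring with a cyano group at the para position, and a triple bond joins it to N9. Where are the charges? N9 bears the formal positive charge, and its neighbour N2 bears the formal negative charge. N2 is joined by a single bond to C1. C1 carries an unsubstituted phenyl ring and a double bond to O5. The two ends of the chain are therefore C8 and O5.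

What has to be made? One new bond: C8-O5 forms, and it joins those two ends. What has to be broken? You will find no bond that is lost outright; three bonds change their order. C8-N9 drops from a triple to a double bond. N2-C1 rises to a double bond. C1-O5 drops to a single bond. And the cyano group? It carries no label, and none of its bonds changes.

What is new in the product? It is a neutral molecule with a new five-membered ring. C8 and C1 are the carbons of that ring, N9 and N2 its nitrogens, and O5 its oxygen, now bonded to both carbons. C8 still bears the cyano-substituted benzene ring, and C1 still bears the phenyl ring.

Barriers from the reactant at its lowest located minimum, in electronic energy, in the gas phase, on geometries optimised at B3LYP-D3(BJ)/def2-SVP. This step's barrier is 6.2 kcal/mol at B3LYP-D3(BJ)/def2-SVP and 4.8 kcal/mol at ωB97M-V/def2-TZVP: it moves by -1.4 kcal/mol. In its class, 44 steps computed alike, the same change comes to -1.4 kcal/mol in the median and to between -2.2 kcal/mol and -1.3 kcal/mol in eight of ten: this step lies inside that span. In eight of ten or more of these steps the class's median, added to the barrier at B3LYP-D3(BJ)/def2-SVP, gave the barrier at ωB97M-V/def2-TZVP to within 0.8 kcal/mol: on a next step of the class computed alike allow for that much. On this step itself 6.2 kcal/mol with the median added gives 4.8 kcal/mol, 0.0 kcal/mol from the 4.8 kcal/mol at ωB97M-V/def2-TZVP: within that allowance.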